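`CC(C)(C)O[C:4]1=[CH:1][O:7][C@H:6]1C`

A tert-butoxy group on C4 and a methyl group on C6 are the substituents at the reacting atoms in `CC(C)(C)O[C:4]1=[CH:1][O:7][C@H:6]1C>>CC(C)(C)O/[C:4](=[CH:6]\C)[CH:1]=[O:7]`. The step drawn here, read from left to right, is a four-electron ring opening of a 2H-oxete.

The reactant, `CC(C)(C)O[C:4]1=[CH:1][O:7][C@H:6]1C`, holds a four-membered ring of three carbons and one oxygen. Its ring atoms run in the sequence C4, C1, O7, C6, and C6 is bonded back to C4. C1-C4 is the double bond of the ring, while C4-C6, O7-C6 and O7-C1 are single bonds. C4 bears no hydrogen: its three neighbours are C1, C6 and the oxygen of the tert-butoxy group. C1 bears one hydrogen and is bonded to the ring oxygen O7. C6 bears one hydrogen and the methyl group, and it is the one stereocentre of the reactant. The tert-butyl part lies outside the set of changing bonds, and its oxygen is attached to C4 on both sides of the arrow. Reactant and product are isomers: no atom enters or leaves.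

Four bonds among the labelled atoms change, and all four already exist in the reactant. O7-C6 breaks, and this opens the ring. O7-C1 rises to a double bond. C4-C6 rises to a double bond. C1-C4 drops to a single bond.

The product, `CC(C)(C)O/[C:4](=[CH:6]\C)[CH:1]=[O:7]`, is an open chain with two new double bonds. C1 is now an aldehyde carbon, bearing its hydrogen and a double bond to O7. The new C4-C6 double bond carries the tert-butoxy group on C4 and the methyl group on C6, drawn on the same side of that bond, and C6 is no longer a stereocentre.

Counted from the reactant at its lowest located minimum; in this class one molecule passes through the saddle point; all at B3LYP-D3(BJ)/def2-SVP, geometries and harmonic frequencies too, as an ideal gas at 298.15 K and 1 atm. The Gibbs free energy of activation is the electronic barrier plus the changes in zero-point energy and thermal enthalpy, plus the entropy term, which is minus the temperature times the change in entropy. 24.2 kcal/mol in electronic energy, 22.2 kcal/mol in free energy: a correction of -2.0 kcal/mol. By itself the entropy term is -0.3 kcal/mol: on one molecule's way to the saddle point, translation and nearly all rotation stay as they were. Four in five of 212 counted reactions of the class show a correction from -2.6 kcal/mol to -1.0 kcal/mol, median -1.9 kcal/mol; here it lies inside that range. Taking 1.9 kcal/mol off the electronic barrier of each of these reactions gave the one in free energy to within 0.9 kcal/mol in at least four cases in five: the margin to keep. Here: 22.3 kcal/mol with the median correction, 22.2 kcal/mol by the calculation: 0.1 kcal/mol apart, inside the margin.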